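Look at this reactant with me: `[Br:4][CH2:8]CCC[N:9](C1CCCCC1)CC(C1CCCC1)=S`. What sits on N9? You find a cyclohexyl ring, a four-carbon chain, and a methylene group joined to the thiocarbonyl carbon, which also bears a cyclopentyl ring. And on C8? That is the last carbon of the four-carbon chain, a methylene end that carries Br4. Now see the whole change as drawn: `[CH2:8](CCC[N:9](CC(=S)C1CCCC1)C1CCCCC1)[Br:4]>>[N+:9]1(C2CCCCC2)(CCC[CH2:8]1)CC(C1CCCC1)=S.[Br-:4]`. The change drawn is a displacement of bromide by an amine of the same chain, which closes a ring. Which bonds change? N9-C8 forms and C8-Br4 breaks. The product is a cation with a new five-membered ring, beside a bromide anion.

What would you predict from these structures? You would expect a transition state high in energy and late, since a neutral molecule has to part into a cation and an anion. The short chain should bend the line through the three reacting atoms at some cost in energy. The chain should also hold the reacting ends close together. The forecaster argued that the thiocarbonyl group would draw electron density from N9 and make it a weaker attacker. The forecaster inferred one figure for the barrier from these points. The forecaster concluded that a late transition state should have C8-Br4 stretched well beyond its normal length and N9-C8 fairly short.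

Now to the calculation. For the carbon-bromine bond, the optimised reactant has a C8-Br4 length of 1.95 Å at the start of the path. How long are the two bonds at the saddle point? The optimised structure shows lengths of 2.00 Å for N9-C8 and 2.55 Å for C8-Br4 at the saddle. On the forming bond, the forecast of 2.05 Å for N9-C8 turned out 0.05 Å too long. The forecast of 2.60 Å for C8-Br4 came out 0.05 Å too long. For comparison, the product has N9-C8 of length 1.53 Å at the end of the path.

How far has each bond changed at the saddle point? GFN2-xTB gave the bond orders, of Wiberg's kind. You read N9-C8 with a bond order of 0.37 in the transition structure and C8-Br4 with a bond order of 0.51.

What is the barrier? The scale is gas-phase electronic energy, from the minimum at the start of the path, if nothing else is said. Both geometries and energies were obtained with OrbMol v2, a neural network potential. The computation yields a 29.4 kcal/mol barrier. The blind guess of 26.0 kcal/mol for the barrier ended up 3.4 kcal/mol too low. And the balance of the step? For that you have a reaction energy of -1.6 kcal/mol from the first minimum to the last, with the products together as an ion pair. The path was followed from a single initial conformer. The potential was fitted to ωB97M-V with def2-TZVPD.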